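Read the groups off the propyl member as drawn: `C1CC1[N+:9](=[CH2:5])[O-:8].CCC[C:7]#[C:1]C>>CCC[C:7]1=[C:1](C)[O:8][N:9](C2CC2)[CH2:5]1`. The three-atom partner has a double bond from N9 to the methylene carbon C5, a formal positive charge on N9, a formal negative charge on O8 and a cyclopropyl group on N9. The alkyne has a methyl group on C1 and a propyl group on C7. C5-C7 forms and O8-C1 forms, so a ring of five atoms closes, made up of C5, C7, C1, O8 and N9.

The pentafluorophenyl member keeps the three-atom partner and the methyl group on C1, and puts a pentafluorophenyl ring on C7 where the propyl group stood: `C1CC1[N+:9](=[CH2:5])[O-:8].C[C:1]#[C:7]c1c(F)c(F)c(F)c(F)c1F>>C[C:1]1=[C:7](c2c(F)c(F)c(F)c(F)c2F)[CH2:5][N:9](C2CC2)[O:8]1`. One group differs, and it sits directly on a reacting atom, the alkyne carbon that is bonded to C5 in the product. C1, bonded to O8 in the product, lies next to it. How high is each barrier? Is the change on C7 felt at C5-C7 alone, or at O8-C1 as well?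

Begin with the barrier. For the energies here, the level is ωB97M-V/def2-TZVP//B3LYP-D3(BJ)/def2-SVP in the gas phase, the energies are given in electronic energy and a barrier is counted from the complex of the two partners, unless something else is named. In the calculation, going from the pentafluorophenyl member to the propyl member raises the barrier in electronic energy above the complex of the two partners at ωB97M-V/def2-TZVP//B3LYP-D3(BJ)/def2-SVP in the gas phase by 2.0 kcal/mol, from 18.4 kcal/mol to 20.4 kcal/mol.

That leaves the transition states of the two members, each with its reacting atoms in a ring of five. By bond order is meant the Wiberg bond order in the IAO basis, by charge the IAO charge, at B3LYP-D3(BJ)/def2-SVP. The varied group stands on C7, and the next bond to ask about is C5-C7. How long is it in each member? In the optimised structures, C5-C7 at the transition state of the propyl member, 2.13 Å, is shorter than that bond at the transition state of the pentafluorophenyl member, 2.22 Å. And how long is O8-C1, at the other alkyne carbon? Across the pair, O8-C1 at the transition state of the pentafluorophenyl member, 2.07 Å, is shorter than that bond at the transition state of the propyl member, 2.19 Å.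

How evenly do the two bonds come along within one member? At the transition state of the pentafluorophenyl member, C5-C7 and O8-C1 are about equally far along. And where on the path do these saddle points stand? The transition state is early in both members.

Where does each path end? Computed with the ring closed, the reaction energy in electronic energy between the minima at the two ends of the path at ωB97M-V/def2-TZVP//B3LYP-D3(BJ)/def2-SVP in the gas phase for the propyl member, -40.2 kcal/mol, is higher than that for the pentafluorophenyl member, -42.9 kcal/mol.

What charge sits on the reacting carbons? At C5, the methylene carbon of the three-atom partner, the charge on C5 at the transition state of the pentafluorophenyl member, -0.18 e, and that at the transition state of the propyl member, -0.19 e, are about the same. Then C7, the carbon that holds the varied group: the charge on C7 at the transition state of the propyl member, -0.10 e, is more positive than that at the transition state of the pentafluorophenyl member, -0.14 e. The remaining alkyne carbon, C1, carries the methyl group in both members, and there the charge on C1 at the transition state of the pentafluorophenyl member, 0.07 e, is more positive than that at the transition state of the propyl member, 0.00 e.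

Does the charge on C1 go along with the barrier in this pair?

In this pair the lower barrier in electronic energy above the complex of the two partners at ωB97M-V/def2-TZVP//B3LYP-D3(BJ)/def2-SVP in the gas phase goes with the more positive charge on C1 at the transition state.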